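In the drawn reaction, `C[CH:5]([CH3:4])[Se@:1](c1ccc(C#N)cc1)=[O:8]>>C[CH:5]=[CH2:4].N#Cc1ccc([Se:1][OH:8])cc1`, the selenium atom Se1 carries three groups: the doubly bonded oxygen O8, a benzene ring with a cyano group para to selenium, and the secondary carbon C5. That carbon bears an unlabelled methyl group and the neighbouring carbon C4, and C4 holds the hydrogen H4. So oxygen and hydrogen lie within reach of one another across the chain of atoms joining them. One bond forms and two break: H4-O8 forms, while H4-C4 and C5-Se1 break. The drawing also shows C4-C5 rising to a double bond and Se1-O8 dropping to a single bond.

As drawn, from left to right, this step is a selenoxide syn elimination.

The charges are IAO charges and the bond orders are of Wiberg's kind, in the IAO basis, at B3LYP-D3(BJ)/def2-SVP.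

The forecaster reasoned that the oxygen on selenium would reach over to the hydrogen on C4 as an internal base. The forecaster assumed that the long and weak carbon-selenium bond would give way readily. The forecaster inferred that the step should run with ease. It expected the carbon-selenium bond to be well stretched at the transition state, and it expected the hydrogen to stay closer to carbon than to oxygen. The forecaster judged that the soft bond to selenium would have lost a larger share of its bond order than the stiff carbon-hydrogen bond. It concluded that carbon-selenium cleavage would be the more advanced of the two.

The starting geometry has an H4-C4 distance of 1.10 Å at the reactant end of the path and a C5-Se1 distance of 2.03 Å. Along the path the calculation locates a saddle point with a single imaginary frequency of 878i cm-1. Its structure has H4-O8 at 1.35 Å and H4-C4 at 1.29 Å and C5-Se1 at 2.56 Å at the transition state. The forecast of 1.38 Å for H4-C4 proved 0.09 Å too long, which counts as a hit. The forecast of 2.45 Å for C5-Se1 proved 0.11 Å too short, which counts as a hit.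

How far has each bond come at this point? For the hydrogen in transit, H4-O8 has made 43% of its change in bond order, and H4-C4 has made 45% of its change in bond order. H4-C4 and H4-O8 are about equally far along at the transition state, and along the path H4-C4 and H4-O8 change together. On the selenium side, C5-Se1 has made 52% of its change in bond order at the transition state. The blind forecast that C5-Se1 would be further along than H4-C4 at the transition state has the numbers leaning in its favour: they put C5-Se1 ahead, though not by enough on every measure for a firm call. Over the whole reacting framework, the three forming and breaking bonds have made 47% of their change in bond order on average at the transition state. The computed structure has a synchronicity of 0.94 at the transition state. This is a central transition state, and the path has a single stage.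

How high is the climb to this saddle point? Here the level is M06-2X/def2-TZVP//B3LYP-D3(BJ)/def2-SVP in the gas phase, energies are told in electronic energy and a barrier is measured from the minimum at the reactant end of the path, save where something else is named. The calculation gives a 24.6 kcal/mol barrier in electronic energy above the minimum at the reactant end of the path at M06-2X/def2-TZVP//B3LYP-D3(BJ)/def2-SVP in the gas phase. The blind forecast of 21.0 kcal/mol for the barrier in electronic energy above the minimum at the reactant end of the path at M06-2X/def2-TZVP//B3LYP-D3(BJ)/def2-SVP in the gas phase proved 3.6 kcal/mol too low.

Where does the step end? The path closes with a -4.1 kcal/mol reaction energy in electronic energy between the minima at the two ends of the path at M06-2X/def2-TZVP//B3LYP-D3(BJ)/def2-SVP in the gas phase.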